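Before any calculation entered, the forecaster had the drawn structures and the bonds that change, and it had no number from the calculation. The reaction as drawn is `c1(c(Nc2[nH]ccn2)ccc2c1[n:9]ccn2)C.c1c(ccc(c1)F)[CH2:7][Br:8]>>c1cnc(Nc2c(c3c(cc2)ncc[n+:9]3[CH2:7]c2ccc(F)cc2)C)[nH]1.[Br-:8]`. As drawn, the step is a halide displacement at carbon by the ring nitrogen of a pyridine-type ring. In the substrate N9 is a ring nitrogen bearing no hydrogen, and in the fluorobenzyl bromide C7 is a methylene carbon bonded to the ring and to Br8. N9-C7 forms and C7-Br8 breaks. The product is a cation with a formal positive charge on N9, and its partner is bromide.

From these structures alone the forecaster reasoned toward a barrier and two lengths. The forecaster expected the second ring nitrogen to withdraw electron density and to make N9 a poor nucleophile. It reasoned that the amino group bearing the imidazole ring would give some density back. The forecaster expected the methyl group beside N9 to add some cost to the approach of C7. It reasoned that the ring on C7 should stabilise that carbon in the transition state and that bromide should be a good leaving group. The forecaster reasoned that joining two molecules would add a free-energy cost on top of the electronic barrier. For the geometry, the forecaster reasoned that turning two neutral molecules into an ion pair would demand considerable stretching of C7-Br8. It reasoned that the benzylic centre would allow a loose transition state and that the methyl group would resist close approach, so N9-C7 should stay fairly long.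

The neural network potential OrbMol v2 produced both energies and geometries. Numbers mean gas-phase free energy (298 K, 1 atm, low modes treated after Grimme), counted from the separate molecules, if nothing else is said. How high is this step? The calculation arrives at a 44.9 kcal/mol barrier. The blind forecast of 38.0 kcal/mol for the barrier turned out 6.9 kcal/mol too low. The barrier is that of one initial conformer.

Charges and Wiberg bond orders stem from GFN2-xTB. The saddle point carries a bond order of 0.43 for N9-C7 at the saddle point and a bond order of 0.34 for C7-Br8. Across the two partners, the substrate has given up charge at the transition state, and the fluorobenzyl bromide has taken up charge at the transition state.

The distances come next. For the bond that forms, the optimised structures show N9-C7 measuring 1.50 Å at the path's product end beside N9-C7 measuring 1.94 Å at the transition state. The forecast of 2.08 Å for N9-C7 was 0.14 Å too long. For the bond that breaks, the computation finds a C7-Br8 length of 1.97 Å at the path's start beside a C7-Br8 separation of 2.66 Å at the saddle point. The guess of 2.55 Å for C7-Br8 ended up 0.11 Å too short. The potential was trained to match ωB97M-V with def2-TZVPD.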